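Notes to self, reading the drawing before anything else. The ring in `CC[c:5]1nc[cH:6][n:4][n:3]1` has six atoms, three of them nitrogen. C5 carries the ethyl group, and its ring neighbours are N3 and the unlabelled nitrogen. C6 carries a hydrogen, and its ring neighbours are N4 and the unlabelled ring carbon. N3 and N4 are bonded to each other. In `Clc1cccc([C:9]#[CH:8])c1`, C9 carries the meta-chlorophenyl group and C8, the other end of the triple bond, carries a hydrogen.

The whole step as drawn: `CC[c:5]1nc[cH:6][n:4][n:3]1.Clc1cccc([C:9]#[CH:8])c1>>CC[c:5]1nc[cH:6][cH:8][c:9]1-c1cccc(Cl)c1.[N:4]#[N:3]`. Two bonds form, C5-C9 and C6-C8. Two break, C5-N3 and N4-C6. N3 and N4 leave as dinitrogen. In the new ring, the ethyl group on C5 and the aryl group on C9 are neighbours.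

The step drawn here, read from left to right, is a Diels-Alder reaction of a triazine or pyridazine with an alkyne in which dinitrogen leaves in the same kinetic step. From the saddle point the path followed at this level leads down to the aromatic ring and dinitrogen and passes the bicyclic adduct's geometry without stopping at a minimum.

One saddle point can carry several correct barriers, and these notes are for keeping them apart. How high is this saddle point above the separated molecules? How far does that figure move from one level to another on the same geometries? And where does the step end?

Convention for these notes: what follows is electronic energy at ωB97M-V/def2-TZVP on geometries from B3LYP-D3(BJ)/def2-SVP in the gas phase, with each barrier counted from the separated molecules, wherever nothing else is named. On that footing, the saddle point carries a 23.6 kcal/mol barrier in electronic energy above the separated molecules at ωB97M-V/def2-TZVP//B3LYP-D3(BJ)/def2-SVP in the gas phase.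

Now the other levels, all on the same structures. With the saddle point and the minima on both sides kept as optimised at B3LYP-D3(BJ)/def2-SVP, the barrier in electronic energy above the separated molecules in the gas phase comes to 18.4 kcal/mol at B3LYP-D3(BJ)/def2-SVP, 20.9 kcal/mol at M06-2X/6-31G(d), 15.4 kcal/mol at PBE0-D3(BJ)/def2-SVP, 22.1 kcal/mol at ωB97X-D/def2-SVP and 23.6 kcal/mol at ωB97M-V/def2-TZVP.

Next, each alternative against the level that made the geometries, one comparison at a time. Set against B3LYP-D3(BJ)/def2-SVP, M06-2X/6-31G(d)//B3LYP-D3(BJ)/def2-SVP raises the barrier, counted from the separated molecules, by 2.5 kcal/mol; both barriers are in electronic energy in the gas phase. The second comparison is this one: set against B3LYP-D3(BJ)/def2-SVP, PBE0-D3(BJ)/def2-SVP//B3LYP-D3(BJ)/def2-SVP lowers the barrier, counted from the separated molecules, by 3.0 kcal/mol; both barriers are in electronic energy in the gas phase. For the third, set against B3LYP-D3(BJ)/def2-SVP, ωB97X-D/def2-SVP//B3LYP-D3(BJ)/def2-SVP raises the barrier, counted from the separated molecules, by 3.7 kcal/mol; both barriers are in electronic energy in the gas phase.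

Last question: where does the step lead? The path shows a reaction energy that comes to -90.8 kcal/mol in electronic energy between the minima at the two ends of the path at B3LYP-D3(BJ)/def2-SVP in the gas phase. The step has a reaction energy that comes to -94.4 kcal/mol in electronic energy between the minima at the two ends of the path at ωB97M-V/def2-TZVP//B3LYP-D3(BJ)/def2-SVP in the gas phase.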